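Which bonds have to be made and broken in `O=[C:8]1[CH:1]=[C:4](Oc2ccccc2)[CH2:3]1>>O=[C:8]=[CH:1][C:4](Oc1ccccc1)=[CH2:3]`? Read the labels. C8-C3 breaks, and that is the one bond lost; no new bond forms between atoms that were apart. The reactant has a four-membered ring of C8, C1, C4 and C3, with the carbonyl oxygen on C8 and the phenoxy group on C4. Break C8-C3 and that ring is open. What about the bonds that stay? C8-C1 rises to a double bond, C4-C3 rises to a double bond, and C1-C4 drops to a single bond. On the right-hand side, C8 carries double bonds to oxygen and to C1, and C3 is a methylene end. As drawn, from left to right, this step is an electrocyclic ring opening of a cyclobutenone to a vinylketene.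

So what do you want to know? How high is the barrier to this opening? Does the product lie above or below the reactant? And how far do those two numbers differ from one level to another?

The saddle point and the minima on both sides were optimised at B3LYP-D3(BJ)/def2-SVP, and each further level here is a single point on those structures. The level here is B3LYP-D3(BJ)/def2-SVP in the gas phase and the kind of energy electronic energy, save where another is named; a barrier is measured from the reactant at its lowest located minimum.

Begin at the geometry's own level. How high is the barrier? The calculation gives a 23.2 kcal/mol barrier in electronic energy above the reactant at its lowest located minimum at B3LYP-D3(BJ)/def2-SVP in the gas phase. And the balance between the two ends? There you have a -0.7 kcal/mol reaction energy in electronic energy between the reactant and the product, each at its lowest located minimum at B3LYP-D3(BJ)/def2-SVP in the gas phase.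

Now turn to ωB97M-V/def2-TZVP. What is the barrier there? You find a 26.1 kcal/mol barrier in electronic energy above the reactant at its lowest located minimum at ωB97M-V/def2-TZVP//B3LYP-D3(BJ)/def2-SVP in the gas phase. The two ends are separated by a 1.3 kcal/mol reaction energy in electronic energy between the reactant and the product, each at its lowest located minimum at ωB97M-V/def2-TZVP//B3LYP-D3(BJ)/def2-SVP in the gas phase. How far is that barrier from the one we started with? From B3LYP-D3(BJ)/def2-SVP to ωB97M-V/def2-TZVP//B3LYP-D3(BJ)/def2-SVP the barrier, counted from the reactant at its lowest located minimum, rises by 2.9 kcal/mol; both barriers are in electronic energy in the gas phase.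

Third comes ωB97X-D/6-311+G(d,p). Here the saddle point stands at a 27.5 kcal/mol barrier in electronic energy above the reactant at its lowest located minimum at ωB97X-D/6-311+G(d,p)//B3LYP-D3(BJ)/def2-SVP in the gas phase. For the two ends you get a 2.9 kcal/mol reaction energy in electronic energy between the reactant and the product, each at its lowest located minimum at ωB97X-D/6-311+G(d,p)//B3LYP-D3(BJ)/def2-SVP in the gas phase. And the distance from our starting number? From B3LYP-D3(BJ)/def2-SVP to ωB97X-D/6-311+G(d,p)//B3LYP-D3(BJ)/def2-SVP the barrier, counted from the reactant at its lowest located minimum, rises by 4.3 kcal/mol; both barriers are in electronic energy in the gas phase.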